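`CC(C)C[C:8]([C:2](C)=[O:3])=[C:1]=[O:7].C[C:6]#[CH:5]>>CC(C)C[c:8]1[c:2](C)[o:3][cH:5][c:6](C)[c:1]1=[O:7]`

`CC(C)C[C:8]([C:2](C)=[O:3])=[C:1]=[O:7].CO[C:6]#[CH:5]>>CO[c:6]1[c:1](=[O:7])[c:8](CC(C)C)[c:2](C)[o:3][cH:5]1`

One class holds both reactions shown: taken from left to right as drawn, either one is a [4+2] cycloaddition of an alpha-oxoketene with an alkyne to a 4H-pyran-4-one.

The same alpha-oxoketene stands on the left-hand side of the methyl member and of the methoxy member. Its carbon C8 is bonded to the ketene carbon C1, which carries O7, and to the carbonyl carbon C2, which carries O3. Beside it stands an alkyne with the triple bond C5-C6, and C5 bears a hydrogen. The right-hand side of each reaction is a single molecule, a six-membered ring that holds one oxygen and a ring ketone. In both members O3-C5 forms and C1-C6 forms, and these two new bonds close the ring. None of the links drawn between atoms on the left-hand side is lost. O3-C2 drops to a single bond, as does C8-C1. C2-C8 rises to a double bond. C5-C6 drops to a double bond. The one group that is changed is on C6: a methyl group in the methyl member, and in the methoxy member a methoxy group, bonded through its oxygen. On the left-hand side that group is on an alkyne carbon. On the right-hand side it is on a ring carbon bonded to C5 and C1, which places it directly on an atom whose bonds change.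

Reaction energies are ranked with their signs, the more negative being the lower, and not ranked at 1.0 kcal/mol or less apart; structures are not part of the comparison: reactants and products are those optimised at B3LYP-D3(BJ)/def2-SVP for both levels; both reaction energies are defined alike: the difference between the separate, relaxed molecules of the two sides, with the left-hand side subtracted; the four reaction energies are electronic energies, computed for the gas phase.

Taken at M06-2X/def2-TZVP, the reaction energy is -57.1 kcal/mol in the methyl member's case and -60.9 kcal/mol in the methoxy member's: the methoxy member is lower in reaction energy by 3.8 kcal/mol.

For the reaction energy at ωB97M-V/def2-TZVP the calculation returns -57.7 kcal/mol for the methyl member and -61.9 kcal/mol for the methoxy member: a difference of 4.2 kcal/mol, and the methoxy member lies lower.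

The difference, the methoxy member's reaction energy less the methyl member's, is what a formal exchange would cost or give: the methoxy member's reaction forwards together with the methyl member's backwards.

On going from M06-2X/def2-TZVP to ωB97M-V/def2-TZVP the reaction energy of the methyl member shifts by -0.6 kcal/mol, the one of the methoxy member by -1.0 kcal/mol; that takes the difference from -3.8 kcal/mol to -4.2 kcal/mol: a change of 0.4 kcal/mol.

From 229 reactions of this class 333 pairs were formed and counted: 0.3 kcal/mol is the median size of a difference's change, 0.5 kcal/mol that of a reaction energy's shift; in eight pairs out of ten the change is 0.6 kcal/mol or less; a lower member is named at M06-2X/def2-TZVP in 214 pairs; at ωB97M-V/def2-TZVP that member stays lower in 202, gives way in none, and the call is too close in 12; this pair was itself counted.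

If a further pair from the class is to be judged, take the difference as it stands at M06-2X/def2-TZVP and use that value at ωB97M-V/def2-TZVP: eight pairs out of ten stay within 0.6 kcal/mol; in 202 of the 214 ranked pairs the lower member stays the same; for a single reaction energy the median shift is 0.5 kcal/mol, above the difference's 0.3 kcal/mol yet under two times that; the 0.6 kcal/mol reflects how the differences scatter, not how accurate either level is.

In this pair the difference changes by 0.4 kcal/mol, within the rule's 0.6 kcal/mol; the methoxy member stays the lower member, at M06-2X/def2-TZVP and at ωB97M-V/def2-TZVP.

How often such an estimate holds was counted on some computed cases of the class; for further cases it may hold less often.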